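Question: how high is the barrier when `N#CC[N:2]=[N+:1]=[N-:4]` adds to `[CH:3]#[C:7][Si](C)(C)C` to give `C[Si](C)(C)c1cnnn1CC#N`, and from which zero and by which method is that height quoted?

Read the structures as drawn. N2 of the azide carries the cyanomethyl arm, N1 is the central nitrogen with the formal positive charge, and N4 is the terminal nitrogen with the formal negative charge. In the alkyne, C7 carries the trimethylsilyl group and C3 carries a hydrogen. N2-C7 forms and N4-C3 forms in the same step. The product is a ring of five atoms in which the silyl group and the cyanomethyl arm stand on neighbouring ring atoms.

The forecaster reasoned that the cyano group should make the azide a better acceptor and should ease the climb somewhat. It reasoned that the silyl group would pass close to the cyanomethyl arm and would add something to the climb. The forecaster judged a terminal alkyne to be only weakly activated, so it expected an ordinary thermal addition. For the reaction energy, the forecaster argued that trading the pi bonds of both partners for two sigma bonds and a triazole ring should release much energy. It thought that the two neighbouring groups would take back only a small part.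

Before any energy, the convention: barriers are counted from the separated molecules; unless something else is named they are given in electronic energy, in the gas phase, at ωB97M-V/def2-TZVP//B3LYP-D3(BJ)/def2-SVP. With that fixed, the saddle point stands as a 17.9 kcal/mol barrier in electronic energy above the separated molecules at ωB97M-V/def2-TZVP//B3LYP-D3(BJ)/def2-SVP in the gas phase. On the height of the climb, the blind forecast of 22.0 kcal/mol for the barrier in electronic energy above the separated molecules at ωB97M-V/def2-TZVP//B3LYP-D3(BJ)/def2-SVP in the gas phase lies 4.1 kcal/mol over the calculated value. The product side enters as a reaction energy of -69.7 kcal/mol in electronic energy between the separate, relaxed molecules of the two sides at ωB97M-V/def2-TZVP//B3LYP-D3(BJ)/def2-SVP in the gas phase. The blind forecast of -55.0 kcal/mol for the reaction energy in electronic energy between the separate, relaxed molecules of the two sides at ωB97M-V/def2-TZVP//B3LYP-D3(BJ)/def2-SVP in the gas phase lies 14.7 kcal/mol over the calculated value.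

Now the starting point of the count. The two partners can meet in a complex, and the same saddle point then appears as a 21.7 kcal/mol barrier in electronic energy above the complex of the two partners at ωB97M-V/def2-TZVP//B3LYP-D3(BJ)/def2-SVP in the gas phase. At the level of the geometries themselves, counted from the complex of the two partners the barrier in electronic energy at B3LYP-D3(BJ)/def2-SVP in the gas phase is 5.7 kcal/mol higher than counted from the separated molecules. One caution: in a basis of this size each partner borrows the other's basis functions once the two are close, which lowers the complex and the transition state by a few kcal/mol against the separated molecules (basis-set superposition).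

Next the method, with the geometries kept: keeping the structures of the saddle point and of the minima on both sides as B3LYP-D3(BJ)/def2-SVP gave them, the barrier in electronic energy above the separated molecules in the gas phase is 10.5 kcal/mol at B3LYP-D3(BJ)/def2-SVP, 20.7 kcal/mol at M06-2X/def2-TZVP, 14.1 kcal/mol at PBE0-D3(BJ)/def2-TZVP, 19.3 kcal/mol at ωB97X-D/def2-TZVP and 17.9 kcal/mol at ωB97M-V/def2-TZVP. Seen as shifts, set against B3LYP-D3(BJ)/def2-SVP, PBE0-D3(BJ)/def2-TZVP//B3LYP-D3(BJ)/def2-SVP raises the barrier, counted from the separated molecules, by 3.6 kcal/mol, both in electronic energy in the gas phase. Likewise, set against B3LYP-D3(BJ)/def2-SVP, ωB97X-D/def2-TZVP//B3LYP-D3(BJ)/def2-SVP raises the barrier, counted from the separated molecules, by 8.9 kcal/mol, both in electronic energy in the gas phase. Finally, set against B3LYP-D3(BJ)/def2-SVP, M06-2X/def2-TZVP//B3LYP-D3(BJ)/def2-SVP raises the barrier, counted from the separated molecules, by 10.2 kcal/mol, both in electronic energy in the gas phase.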